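Start with what is drawn. The reactant `CCCC1C[O:1][CH2:3]1` is a four-membered ring ether. The ring holds the oxygen O1, two methylene carbons next to it, and one carbon opposite the oxygen that carries a propyl chain. C3 is one of the two methylene carbons: it is bonded to O1 on one side, to the propyl-bearing ring carbon on the other, and it holds the two hydrogens H3a and H3b.

The products are `CCC[C@H]1C[O+:1]=[C-:3]1` and `[H][H]`. Both hydrogens leave from the same carbon. C3-H3a breaks, C3-H3b breaks, and H3a-H3b forms as the new bond of the hydrogen molecule. The four-membered ring stays closed and the propyl chain is untouched. What is left at C3 is a carbon with only two neighbours, drawn with a negative formal charge, next to an oxygen drawn with a positive one, and C3-O1 gains double-bond character in the drawing. At the saddle point the reacting atoms C3, H3a and H3b form a ring of three atoms.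

The saddle point and the minima on both sides of it were optimised at B3LYP-D3(BJ)/def2-SVP, and the other levels were then applied to those geometries as single points. For somebody who wants to quote a barrier for this step, the practical questions are these. How high is the climb to that three-atom ring? How far does the number move when the level is changed, and in which direction? What does the dispersion term alone do to it?

A word on conventions comes before any energy: unless something else is named, an energy here is an electronic energy at B3LYP-D3(BJ)/def2-SVP in the gas phase, and a barrier is counted from the minimum at the reactant end of the path.

For the climb itself, the calculation gives the following across the levels: on the geometries optimised at B3LYP-D3(BJ)/def2-SVP, the saddle point's and those of the minima on both sides, the barrier in electronic energy above the minimum at the reactant end of the path in the gas phase comes to 87.1 kcal/mol at B3LYP/def2-SVP, 92.7 kcal/mol at M06-2X/def2-TZVP, 90.1 kcal/mol at ωB97M-V/def2-TZVP and 86.1 kcal/mol at B3LYP-D3(BJ)/def2-SVP.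

The products need a paragraph of their own, as they include a two-coordinate carbon. At the level of the geometries, the calculation gives a reaction energy of 74.8 kcal/mol in electronic energy between the minima at the two ends of the path at B3LYP-D3(BJ)/def2-SVP in the gas phase. With the dispersion term left out it gives a reaction energy of 74.5 kcal/mol in electronic energy between the minima at the two ends of the path at B3LYP/def2-SVP//B3LYP-D3(BJ)/def2-SVP in the gas phase. The next functional in the series yields a reaction energy of 73.7 kcal/mol in electronic energy between the minima at the two ends of the path at M06-2X/def2-TZVP//B3LYP-D3(BJ)/def2-SVP in the gas phase. The last one yields a reaction energy of 71.9 kcal/mol in electronic energy between the minima at the two ends of the path at ωB97M-V/def2-TZVP//B3LYP-D3(BJ)/def2-SVP in the gas phase.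

Now the shifts of the barrier against the level of the geometries, in the same order. As for dispersion, at B3LYP-D3(BJ)/def2-SVP, in electronic energy, the D3(BJ) dispersion term moves the barrier, counted from the minimum at the reactant end of the path, by 0.9 kcal/mol, which counts as about the same. Then the change of functional and basis set: going from B3LYP-D3(BJ)/def2-SVP to M06-2X/def2-TZVP//B3LYP-D3(BJ)/def2-SVP, in electronic energy in the gas phase, raises the barrier, counted from the minimum at the reactant end of the path, by 6.6 kcal/mol. For the last level, going from B3LYP-D3(BJ)/def2-SVP to ωB97M-V/def2-TZVP//B3LYP-D3(BJ)/def2-SVP, in electronic energy in the gas phase, raises the barrier, counted from the minimum at the reactant end of the path, by 4.0 kcal/mol.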